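The ring of atoms in which the bonds change comes from the reaction `c1csc([C:9]#[N+:6][O-:2])c1.C[C:4]#[C:7]C(F)(F)F>>C[c:4]1[c:9](-c2cccs2)[n:6][o:2][c:7]1C(F)(F)F`. At the saddle point this ring holds five atoms: C9, N6, O2, C7 and C4. As drawn, from left to right, this step is a 1,3-dipolar cycloaddition of a nitrile oxide to an alkyne.

In the nitrile oxide `[O-:2][N+:6]#[C:9]c1cccs1`, the chain of C9, N6 and O2 carries a thiophene ring on C9, a formal positive charge on N6 and a formal negative charge on O2. The alkyne `C[C:4]#[C:7]C(F)(F)F` bears a methyl group on C4 and the trifluoromethyl group on C7. Two bonds form, C9-C4 and O2-C7, and each joins an end of the chain to an end of the alkyne. The product `Cc1c(-c2cccs2)noc1C(F)(F)F` is drawn with a ring of five atoms, which keeps all three substituents on their original carbons.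

The saddle point and the minima on both sides were optimised at B3LYP-D3(BJ)/def2-SVP. Every other level here is a single point on those geometries. How high is the barrier at each level? What reaction energy does each level give? And how far does each barrier stand from that of the level used for the geometries?

Unless something else is named, an energy here is an electronic energy at B3LYP-D3(BJ)/def2-SVP in the gas phase and a barrier is counted from the separated molecules. The calculation assigns the step a barrier of 10.9 kcal/mol at B3LYP-D3(BJ)/def2-SVP in the gas phase, in electronic energy, above the separated molecules. A single point on the same basis set yields a barrier of 18.6 kcal/mol at B3LYP/def2-SVP//B3LYP-D3(BJ)/def2-SVP in the gas phase, in electronic energy, above the separated molecules. A second functional on that basis set gives a barrier of 14.6 kcal/mol at ωB97X-D/def2-SVP//B3LYP-D3(BJ)/def2-SVP in the gas phase, in electronic energy, above the separated molecules. A third functional enters with two basis sets, and the first of them yields a barrier of 13.9 kcal/mol at M06-2X/6-31G(d)//B3LYP-D3(BJ)/def2-SVP in the gas phase, in electronic energy, above the separated molecules. The second brings a barrier of 15.7 kcal/mol at M06-2X/6-311+G(d,p)//B3LYP-D3(BJ)/def2-SVP in the gas phase, in electronic energy, above the separated molecules.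

For the passage from both reactants to the product, the optimisation level gives a -77.4 kcal/mol reaction energy at B3LYP-D3(BJ)/def2-SVP in the gas phase, in electronic energy, between the separate, relaxed molecules of the two sides. The next single point yields a -69.6 kcal/mol reaction energy at B3LYP/def2-SVP//B3LYP-D3(BJ)/def2-SVP in the gas phase, in electronic energy, between the separate, relaxed molecules of the two sides. The second functional gives a -83.8 kcal/mol reaction energy at ωB97X-D/def2-SVP//B3LYP-D3(BJ)/def2-SVP in the gas phase, in electronic energy, between the separate, relaxed molecules of the two sides. The third functional brings a -85.3 kcal/mol reaction energy at M06-2X/6-31G(d)//B3LYP-D3(BJ)/def2-SVP in the gas phase, in electronic energy, between the separate, relaxed molecules of the two sides with its first basis set. Its second basis set yields a -77.9 kcal/mol reaction energy at M06-2X/6-311+G(d,p)//B3LYP-D3(BJ)/def2-SVP in the gas phase, in electronic energy, between the separate, relaxed molecules of the two sides.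

Now the shifts in the barrier, taken in the same order. For the single point on the same basis set, in electronic energy in the gas phase, the change from B3LYP-D3(BJ)/def2-SVP to B3LYP/def2-SVP//B3LYP-D3(BJ)/def2-SVP raises the barrier, counted from the separated molecules, by 7.7 kcal/mol. For the second functional, in electronic energy in the gas phase, the change from B3LYP-D3(BJ)/def2-SVP to ωB97X-D/def2-SVP//B3LYP-D3(BJ)/def2-SVP raises the barrier, counted from the separated molecules, by 3.7 kcal/mol. For the third functional with its first basis set, in electronic energy in the gas phase, the change from B3LYP-D3(BJ)/def2-SVP to M06-2X/6-31G(d)//B3LYP-D3(BJ)/def2-SVP raises the barrier, counted from the separated molecules, by 3.0 kcal/mol. With its second basis set, in electronic energy in the gas phase, the change from B3LYP-D3(BJ)/def2-SVP to M06-2X/6-311+G(d,p)//B3LYP-D3(BJ)/def2-SVP raises the barrier, counted from the separated molecules, by 4.8 kcal/mol.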